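Five atoms make up the ring in which the bonds change, three from one molecule and two from the other: `CN(C)C(=O)[CH:7]=[N+:1]=[N-:3].FC(F)C[C:8]#[CH:5]>>CN(C)C(=O)[C@@H:7]1[N:1]=[N:3][C:8](CC(F)F)=[CH:5]1`. On the left stands a diazo compound, a chain of C7, N1 and N3 in which N1 carries the positive formal charge and N3 the negative one. C7 bears one hydrogen and the carbonyl carbon of a dimethylamide group. On the right stands an alkyne with a triple bond between C5 and C8. C5 is the open end of the alkyne and carries one hydrogen. C8 carries the side chain, a methylene group whose next carbon holds two fluorines and a hydrogen. The two molecules join end to end: C7-C5 forms at one end of the chain and N3-C8 forms at the other. C7-N1 drops to a single bond, and C5-C8 drops to a double bond. What is new in the product is a neutral ring of five atoms, and C7, its one saturated carbon, now bears four single bonds.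

This reaction's class has a card (a summary in numbers, counted over reactions of one class), which rests on 31 reactions of our own computing; each is, as drawn, a 1,3-dipolar cycloaddition of a diazo compound to an alkyne; without exception they pair a diazo compound with a terminal alkyne; for each the path counted is the one that bonds the substituted carbon of the alkyne to the nitrogen end of the dipole. Electronic energies throughout, at ωB97M-V/def2-TZVP//B3LYP-D3(BJ)/def2-SVP in the gas phase; barriers are measured from the separated molecules. Half of the card's barriers lie under 15.5 kcal/mol, half over it; the middle eight tenths reach from 10.4 kcal/mol to 18.7 kcal/mol. Estimating each member by the median of all the others gives a mean absolute error of 2.5 kcal/mol, and 55% of the members come out within two kcal/mol. This reaction's own estimate, made without it, is 15.4 kcal/mol. Calculated, this reaction's barrier is 19.9 kcal/mol. Held against the range that eight in ten of the card's barriers fill, this barrier lies over its upper end. The estimate is 4.5 kcal/mol too low; this miss is larger than the card's mean error, 2.5 kcal/mol. At the saddle point, in eight of ten of the card's reactions C7-C5 measures between 2.17 Å and 2.25 Å; the card's estimate is 2.23 Å, the calculated length 2.20 Å; in eight of ten of the card's reactions N3-C8 measures between 2.26 Å and 2.41 Å; the card's estimate is 2.36 Å, the calculated length 2.34 Å.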